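`C[N+:1](=[CH2:5])[N-:3]C(=O)C(F)(F)F.c1ccc([C:4]#[CH:8])nc1>>C[N:1]1[CH2:5][CH:8]=[C:4](c2ccccn2)[N:3]1C(=O)C(F)(F)F`

`C[N+:1](=[CH2:5])[N-:3]C(=O)C(F)(F)F.Fc1ccc([C:4]#[CH:8])cc1>>C[N:1]1[CH2:5][CH:8]=[C:4](c2ccc(F)cc2)[N:3]1C(=O)C(F)(F)F`

The two reactions shown share their class: either one, taken from left to right as drawn, is a 1,3-dipolar cycloaddition of an azomethine imine to an alkyne.

One group separates the two reactions: the 2-pyridyl member has a 2-pyridyl group on C4, and the 4-fluorophenyl member has a 4-fluorophenyl group there. The left-hand side of each member holds two molecules. One is the azomethine imine, which both members share: N1 carries a methyl group and a positive charge and is double-bonded to the methylene carbon C5, and it is joined to N3, which carries a negative charge and a trifluoroacetyl group. The other is a terminal alkyne, with a hydrogen on C8 and the varied group on C4. The right-hand side of each member is a single neutral molecule with a five-membered ring. That ring runs from N1 through C5, C8, C4 and N3 back to N1. Two bonds are new on the right-hand side: C5-C8 and N3-C4. C5-N1 drops to a single bond. C8-C4 is triple on the left-hand side and double on the right-hand side. The varied group is bonded directly to C4, an atom whose bonds change, on both sides: to an alkyne carbon on the left and to a ring carbon on the right. In the 2-pyridyl member, the pyridine nitrogen stands two bonds from C4. In the 4-fluorophenyl member, the fluorine stands five bonds from C4.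

Right-hand side less left-hand side, taken between the separate, relaxed molecules of the two sides: that is either member's reaction energy; the same structures, optimised at B3LYP-D3(BJ)/def2-SVP, are used for both kinds of energy, and the harmonic frequencies come from that level; a difference of 1.0 kcal/mol or less is too close to call; above that, the lower reaction energy is the more negative or less positive one; what is compared throughout is the reaction energy at B3LYP-D3(BJ)/def2-SVP in the gas phase; a molecule's zero-point-corrected energy takes in, beside the electronic energy, the energy that its harmonic vibrations keep at absolute zero.

In electronic energy, -63.0 kcal/mol is computed as the reaction energy of the 2-pyridyl member, -59.7 kcal/mol as that of the 4-fluorophenyl member, so that the 2-pyridyl member lies 3.3 kcal/mol lower.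

In the zero-point-corrected energy the 2-pyridyl member shows a reaction energy of -58.8 kcal/mol, the 4-fluorophenyl member one of -55.6 kcal/mol, so that the 2-pyridyl member lies 3.2 kcal/mol lower.

On paper, the 4-fluorophenyl member's reaction forwards and the 2-pyridyl member's backwards add up to an exchange, whose energy is the 4-fluorophenyl member's reaction energy less the 2-pyridyl member's.

On going from electronic energy to the zero-point-corrected energy the reaction energy of the 2-pyridyl member shifts by +4.2 kcal/mol, the one of the 4-fluorophenyl member by +4.1 kcal/mol; that takes the difference from +3.3 kcal/mol to +3.2 kcal/mol: a change of 0.1 kcal/mol.

Within the class (263 counted pairs from 257 reactions), 0.1 kcal/mol is the median size of a difference's change, 4.4 kcal/mol that of a reaction energy's shift; in eight pairs out of ten the change is 0.3 kcal/mol or less; ranking is possible in electronic energy for 197 pairs: in the zero-point-corrected energy the ranking comes out the same in 194, opposite in none, too close to call in 3; the pairs counted for the class include this pair.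

In the case of one more pair from this class, carry the difference in electronic energy over unchanged; eight times out of ten the difference in the zero-point-corrected energy lies within 0.3 kcal/mol of that; the lower member stays the lower in 194 of 197 pairs that can be ranked; for a single reaction energy the median shift is 4.4 kcal/mol: at least twice a difference's 0.1 kcal/mol; what is measured is the change of the kind of energy, not the error of the harmonic treatment.

Carried over unchanged, this pair's difference would be off by 0.1 kcal/mol, within the 0.3 kcal/mol allowed; and the 2-pyridyl member keeps the lower reaction energy from electronic energy to the zero-point-corrected energy.

How often such an estimate holds was counted on some computed cases of the class; for further cases it may hold less often.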